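`[H]/N=[C:6](/C)[C@H:2](C)[CH:3]=[O:4]`

Notes to self on one reactant and two rearrangements. The reactant is `[H]/[N:1]=[C:6](/C)[C@H:2](C)[CH:3]=O`. Reading it as drawn: C6 is the imine carbon, doubly bonded to N1, and it carries a methyl group. Next to it sits C2, a stereogenic carbon with its own methyl group and one hydrogen. C2 also holds the formyl carbon C3, which is doubly bonded to the oxygen that the second labelling calls O4. N1 has one hydrogen.

The fork. Channel 1 is `[H]/[N:1]=[C:6](/C)[C@H:2](C)[CH:3]=O>>C[C@@:6]1([CH:3]=O)[NH:1][C@@H:2]1C`. Here C2-C3 breaks, C6-C3 forms and C2-N1 forms, so the product has a three-membered ring of N1, C2 and C6 with the formyl group on C6. The imine bond C6-N1 drops to a single bond. Channel 2 is `[H]/N=[C:6](/C)[C@H:2](C)[CH:3]=[O:4]>>[H]/N=[C:6](/C)[O:4]/[CH:3]=[CH:2]\C`. Here C2-C6 breaks and C6-O4 forms. C2-C3 rises to a double bond, and C3-O4 drops to a single bond. The product is an open chain with the imine group kept. In each channel the reacting atoms form a ring of four atoms at the transition state.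

What would one say from the drawings alone? The forecaster reasoned that both steps break a carbon-carbon bond and should therefore have high barriers. It reasoned that channel 1 would have to combine a formyl shift with closure of a small ring, and that C6 would become quaternary in the same motion. The forecaster pictured channel 2 as a trigonal carbon sliding from carbon to oxygen, and it expected an open conjugated product with a strong new carbon-oxygen bond. The forecaster expected that channel 2 would have the lower barrier by a moderate margin.

Now the saddle points, one picture each. A word on terms: by bond order is meant the Wiberg bond order in the IAO basis, by charge the IAO charge, at B3LYP-D3(BJ)/def2-SVP on the data set's geometries. In channel 1 the calculation gives three shares: C6-C3 has made 80% of its change in bond order at the transition state of channel 1, C2-N1 has made 36% of its change in bond order, and C2-C3 has made 19% of its change in bond order. Side by side: C6-C3 is further along than C2-N1 at the transition state of channel 1, and at the transition state of channel 1, C2-N1 is further along than C2-C3. In channel 2 the calculation gives C2-C6 has made 86% of its change in bond order at the transition state of channel 2, and C6-O4 has made 17% of its change in bond order. On position, the transition state is central in both channels.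

Energies next, and the convention for them: the level is B3LYP-D3/TZVP in the gas phase and the energies are given in electronic energy, unless something else is named; a barrier is counted from the reactant as the data set optimised it on its own. The energies are the RGD1 data set's own, at B3LYP-D3/TZVP; the set assigned each saddle point to its reaction with a trained classifier and reports no path followed from any of them at a DFT level; bond orders and charges are ours, at B3LYP-D3(BJ)/def2-SVP on the data set's geometries. On which channel has which barrier: the blind forecast that channel 2 would have the lower barrier holds: the barrier in electronic energy at B3LYP-D3/TZVP in the gas phase (above the reactant as the data set optimised it on its own) on channel 2, 69.2 kcal/mol, is lower than that on channel 1, 92.2 kcal/mol. The calculation gives the difference directly: the barrier in electronic energy at B3LYP-D3/TZVP in the gas phase (above the reactant as the data set optimised it on its own) of channel 2 lies 23.0 kcal/mol below that of channel 1. On the size of the gap: the blind forecast of 10.0 kcal/mol for the gap by which channel 2 would lie below the other, both barriers taken in electronic energy at B3LYP-D3/TZVP in the gas phase (above the reactant as the data set optimised it on its own), came out 13.0 kcal/mol too small. No winner is named among these channels: the data set holds further channels from this reactant that are not told here. For the two product sides the calculation finds that the reaction energy in electronic energy at B3LYP-D3/TZVP in the gas phase (between the molecules of the two sides, each as the data set optimised it on its own) on channel 2, 6.4 kcal/mol, is lower than that on channel 1, 17.3 kcal/mol.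

What sets the two saddle points apart in charge? In channel 2 the calculation puts 0.36 e on C6 at the transition state of channel 2 and -0.58 e on O4. In channel 1 it puts 0.19 e on C6 at the transition state of channel 1 and -0.38 e on N1. C2 is an atom that both channels share as a reacting centre, and there the charge on C2 at the transition state of channel 2, -0.24 e, is more negative than that at the transition state of channel 1, 0.03 e. How does the charge on C2 go with the barrier?

In this pair the lower barrier in electronic energy at B3LYP-D3/TZVP in the gas phase goes with the more negative charge on C2 at the transition state.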